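`[N-:6]=[N+:2]=[O:8].CCOC(=O)C[C:5]#[CH:3]`

C3 of the alkyne `CCOC(=O)C[C:5]#[CH:3]` bears one hydrogen and nothing else beyond its partner C5. C5 bears a methylene group, and that methylene group leads on to the carbonyl carbon of an ethyl ester group. The other molecule, `[N-:6]=[N+:2]=[O:8]`, is a chain of three atoms with no substituent: N6 at one end with a formal negative charge, N2 in the middle with a formal positive charge, O8 at the other end.

How do the two molecules join? The step as drawn is `[N-:6]=[N+:2]=[O:8].CCOC(=O)C[C:5]#[CH:3]>>CCOC(=O)C[c:5]1[n:6][n:2][o:8][cH:3]1`.

The step drawn here, read from left to right, is a 1,3-dipolar cycloaddition of nitrous oxide to an alkyne.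

What stands on the product side? One molecule, `CCOC(=O)C[c:5]1[n:6][n:2][o:8][cH:3]1`, built on a ring of five atoms and carrying no formal charge.

Which bonds are new? O8-C3 forms at the carbon that bears the hydrogen, and N6-C5 forms at the carbon that bears the methylene group. These two new bonds close the ring, with N2 lying between N6 and O8.

Which bonds are gone? No bond breaks as drawn. The triple bond C3-C5 of the alkyne is a ring bond in the product, and O8-N2 and N2-N6, both drawn double in the chain, are ring bonds as well.

Both levels are run on one set of geometries, from B3LYP-D3(BJ)/def2-SVP; electronic energies in the gas phase are used throughout; reaction energies are differences between the separate, relaxed molecules of the two sides.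

At B3LYP-D3(BJ)/def2-SVP this step's reaction energy is -47.5 kcal/mol; at B3LYP-D3(BJ)/def2-TZVP it is -41.6 kcal/mol, a shift of +5.9 kcal/mol.

Over 119 counted steps of this class, the shift has a median of +5.8 kcal/mol, eight of ten from +5.3 kcal/mol to +6.3 kcal/mol; this step is among those counted and lies inside that span.

For a further step in this class, the reaction energy at B3LYP-D3(BJ)/def2-TZVP is estimated as the one at B3LYP-D3(BJ)/def2-SVP plus 5.8 kcal/mol, usually to within 0.5 kcal/mol, that span's farthest reach from its median; the margin tells how well the one level can stand in for the other in this class, not how accurate either is.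

Worked on this step, -47.5 kcal/mol plus 5.8 kcal/mol makes -41.7 kcal/mol; the calculation at B3LYP-D3(BJ)/def2-TZVP has -41.6 kcal/mol, 0.1 kcal/mol away, inside the margin; if the 5.8 kcal/mol is left out, the gap comes to 5.9 kcal/mol.

How often such an estimate holds was counted on some computed cases of the class; for further cases it may hold less often.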